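`C[N-:8][N+:9]#[C:1]c1ccc(F)cc1.COC[C:6]#[N:2]`

Ring to keep in view: five atoms, C1, N9, N8, C6 and N2, in `C[N-:8][N+:9]#[C:1]c1ccc(F)cc1.COC[C:6]#[N:2]>>COC[c:6]1[n:8](C)[n:9][c:1](-c2ccc(F)cc2)[n:2]1`. As drawn, from left to right, this step is a 1,3-dipolar cycloaddition of a nitrile imine to a cyano group. Partner A is `C[N-:8][N+:9]#[C:1]c1ccc(F)cc1`, which bears C1, N8 and N9, and partner B is `COC[C:6]#[N:2]`, which bears N2 and C6.

Reading the drawing: C1 carries the fluorophenyl ring, N8 carries the methyl group and the formal negative charge, N9 carries the formal positive charge, C6 carries the methoxymethyl group, and N2 has no further group on it. C1-N2 and N8-C6 are the two bonds that form, and nothing is drawn as breaking. C1-N9 and N2-C6 are drawn triple on the left side, and both pairs end up in the new ring.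

Charges are IAO charges and bond orders are Wiberg bond orders in the IAO basis, at B3LYP-D3(BJ)/def2-SVP. Open questions for the saddle point: how long are the two new contacts, how far has each come, what has become of the drawn triple bonds, which partner gives electrons, and what does it cost to bend each partner into shape?

The optimised structure has 2.20 Å for C1-N2 and 2.25 Å for N8-C6 at the transition state. For scale, the closed ring has a C1-N2 distance of 1.37 Å at the product end of the path and an N8-C6 distance of 1.36 Å. Which of the two new bonds has come further? The saddle point shows a bond order of 0.24 for C1-N2 at the transition state and a bond order of 0.23 for N8-C6. On average the two forming bonds stand at 18% of their change in bond order, and at the transition state, C1-N2 and N8-C6 are about equally far along. The other ring bonds show a bond order of 2.07 for C1-N9 at the transition state, a bond order of 2.62 for N2-C6 and a bond order of 1.38 for N9-N8. This is an early transition state, and along the path the bonds change in one stage.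

On electron flow, partner A has given up 0.08 e of charge at the transition state, and partner B has taken up 0.08 e of charge at the transition state. On the orbital side, the gap from the HOMO of partner B to the LUMO of partner A at B3LYP-D3(BJ)/def2-SVP, 6.5 eV, is larger than the gap from the HOMO of partner A to the LUMO of partner B at B3LYP-D3(BJ)/def2-SVP, 6.0 eV.

The setting, unless another is named: electronic energy, ωB97M-V/def2-TZVP//B3LYP-D3(BJ)/def2-SVP, the gas phase, with a barrier measured from the separated molecules. Now the bending. The electronic distortion energy of partner A at B3LYP-D3(BJ)/def2-SVP in the gas phase, 13.7 kcal/mol, is larger than that of partner B, 3.5 kcal/mol. Against that cost stands an electronic interaction energy of -17.2 kcal/mol between the two distorted partners at the transition state at B3LYP-D3(BJ)/def2-SVP in the gas phase.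

The saddle point itself has a single imaginary frequency of 284i cm-1. How high is the climb? The calculation gives a barrier of 4.2 kcal/mol at ωB97M-V/def2-TZVP//B3LYP-D3(BJ)/def2-SVP in the gas phase, in electronic energy, above the separated molecules. Where does the step end? It comes out at a reaction energy of -91.2 kcal/mol at ωB97M-V/def2-TZVP//B3LYP-D3(BJ)/def2-SVP in the gas phase, in electronic energy, between the separate, relaxed molecules of the two sides.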